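Start with the drawing, before any energy: `[H]/N=N/[CH:9]=[N:7]\[H].N=[C:5](N)[NH2:6]>>[H]/N=N/[CH:9]([NH:7]/[C:5](N)=N/[H])[NH2:6]`. On the left, C9 carries one hydrogen and is attached to a nitrogen-nitrogen double bond, and its own double bond goes to N7, which bears one hydrogen. In the partner, C5 carries three nitrogens: N6 as an amino group, a second amino group, and an imino nitrogen.

Now read across the arrow. In the product, C9 carries its hydrogen, the nitrogen-nitrogen double bond unit, N6 and N7. C5 has kept its other two nitrogens and now holds N7 in place of N6. Two bonds form, N6-C9 and C5-N7. C5-N6 breaks. C9-N7 drops to a single bond. N6 keeps both its hydrogens and N7 keeps its one. Note for later: at the saddle point the reacting atoms C5, N6, C9 and N7 form a ring of four atoms.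

The saddle point and the minima on both sides were optimised at B3LYP-D3(BJ)/def2-SVP. Every other level here is a single point on those geometries. Two things are open. How high does the saddle point lie above the two molecules? And how far does that number differ from level to level?

Barriers are counted from the separated molecules; unless something else is named they are given in electronic energy, in the gas phase, at B3LYP-D3(BJ)/def2-SVP. For the geometry's own level, the calculation finds a barrier in electronic energy above the separated molecules at B3LYP-D3(BJ)/def2-SVP in the gas phase that comes to 44.8 kcal/mol.

Now the single points, one level at a time. The one that shares its basis set with the geometry's level gives a barrier in electronic energy above the separated molecules at B3LYP/def2-SVP//B3LYP-D3(BJ)/def2-SVP in the gas phase that comes to 50.0 kcal/mol. In electronic energy in the gas phase, the change from B3LYP-D3(BJ)/def2-SVP to B3LYP/def2-SVP//B3LYP-D3(BJ)/def2-SVP raises the barrier, counted from the separated molecules, by 5.3 kcal/mol.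

Two levels remain, and they share a basis set with each other. The next single point brings a barrier in electronic energy above the separated molecules at M06-2X/def2-TZVP//B3LYP-D3(BJ)/def2-SVP in the gas phase that comes to 47.0 kcal/mol. In electronic energy in the gas phase, the change from B3LYP-D3(BJ)/def2-SVP to M06-2X/def2-TZVP//B3LYP-D3(BJ)/def2-SVP raises the barrier, counted from the separated molecules, by 2.3 kcal/mol.

The last one on my list comes out as a barrier in electronic energy above the separated molecules at ωB97M-V/def2-TZVP//B3LYP-D3(BJ)/def2-SVP in the gas phase that comes to 46.4 kcal/mol. In electronic energy in the gas phase, the change from B3LYP-D3(BJ)/def2-SVP to ωB97M-V/def2-TZVP//B3LYP-D3(BJ)/def2-SVP raises the barrier, counted from the separated molecules, by 1.6 kcal/mol.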